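Trust only what is drawn, and begin there. The step is `C[N+:9](=[CH2:5])[N-:1]C(=O)C(F)(F)F.CCO[C:7]#[CH:6]>>CCO[C:7]1=[CH:6][CH2:5][N:9](C)[N:1]1C(=O)C(F)(F)F`. In the first reactant N9 carries a formal positive charge, a methyl group and a double bond to the methylene end C5; its neighbour N1 carries a formal negative charge and the trifluoroacetyl group. In the second reactant C7 carries the ethoxy group, C6 carries one hydrogen atom, and a triple bond joins the two carbons. On the product side C5 is bonded to C6, and N1 to C7. Those are the two bonds that form, C5-C6 and N1-C7. The product holds a five-membered ring. C5-N9 drops to a single bond, and C6-C7 stands as a double bond in the drawing of the product. The ethoxy group stays on C7, the methyl group on N9, the trifluoroacetyl group on N1. C6 keeps its hydrogen atom, and C5 its two.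

The step drawn here, read from left to right, is a 1,3-dipolar cycloaddition of an azomethine imine to an alkyne.

Any claim beyond these lines needs a calculation behind it. Unless something else is named, barriers are counted from the complex of the two partners and given in electronic energy, in the gas phase, at B3LYP-D3(BJ)/def2-SVP. By bond order is meant the Wiberg bond order in the IAO basis, by charge the IAO charge.

Take C5 and C6, then N1 and C7: how far apart do they stand near the start of the stretch in which the bonds change? 2% into the stretch of the path in which the bonds change, the electronic energy at B3LYP-D3(BJ)/def2-SVP in the gas phase stands at 4.6 kcal/mol above the complex of the two partners; C5-C6 is 2.47 Å long (bond order 0.10), N1-C7 is 3.34 Å long (0.02).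

Where on the path, then, does the transition state lie? The transition state comes at 22% of the stretch of the path in which the bonds change. And how high is it? The climb to it comes out as a 10.2 kcal/mol barrier above the complex of the two partners, in electronic energy at B3LYP-D3(BJ)/def2-SVP in the gas phase. A second calculation gives a 14.9 kcal/mol barrier above the complex of the two partners, in electronic energy at ωB97M-V/def2-TZVP//B3LYP-D3(BJ)/def2-SVP in the gas phase.

What do the bond orders say of that position? The two forming bonds have made 27% of their change in bond order at the transition state, on average: by that measure (under 40% early, over 60% late) it is early; where it lies on the way, in per cent of the stretch, is another measure. Which has come further there, C5-C6 or N1-C7? C5-C6 is further along than N1-C7 at the transition state.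

Do C5-C6 and N1-C7 change together, or one after the other? Along the path C5-C6 changes before N1-C7. The path runs in one stage. At what point does each bond pass its midpoint? C5-C6 is half changed at 23% of the stretch of the path in which the bonds change, and N1-C7 is half changed at 76% of that stretch.

What do N1 and C7 show at that mark? 76% into the stretch of the path in which the bonds change, the electronic energy at B3LYP-D3(BJ)/def2-SVP in the gas phase stands at 6.2 kcal/mol below the complex of the two partners; C5-C6 is 1.53 Å long (bond order 0.96), N1-C7 is 2.13 Å long (0.49).

The point at 76% of that stretch is not the path's end: its energy stands 50.0 kcal/mol above the minimum at the product end of the path. For the whole step the calculation has a -56.2 kcal/mol reaction energy between the minima at the two ends of the path, in electronic energy at B3LYP-D3(BJ)/def2-SVP in the gas phase.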